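`[CuH:4]<-1<-2(<-[CH2:1]=[CH:2]1CN1C(SC)=N/C(=C\c3ccccn3)C1=O)<-[P](c1ccccc1[P]2(C)C)(C)C`

The organic partner is an imidazolone ring, and it reaches the metal through the allyl group on its ring nitrogen: the alkene carbons C1 and C2 of that group sit side-on on copper Cu4. The rest of the partner, meaning the ring with its methylthio group, its carbonyl and its pyridylmethylidene group, carries no bond to the metal, and the pyridine nitrogen stays free of copper too. Now look at the whole step: `[CuH:4]<-1<-2(<-[CH2:1]=[CH:2]1CN1C(SC)=N/C(=C\c3ccccn3)C1=O)<-[P](c1ccccc1[P]2(C)C)(C)C>>[Cu:4]<-1([CH2:1][CH2:2]CN2C(/C(=C/c3ccccn3)N=C2SC)=O)<-[P](C)(C)c2c(cccc2)[P]1(C)C`.

Read the start from the metal outward. What sits on Cu4 besides the alkene? Hydrogen H4 sits there, bonded directly to the metal. At the start Cu4 holds bis(dimethylphosphino)benzene. That ligand reaches copper through its phosphorus atoms, each carrying methyl groups, and it stays on the metal from start to end.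

Which atoms move? As drawn, C2-H4 forms while Cu4-H4 and Cu4-C2 break. Notice that Cu4-C1 and C2-C1 remain in the drawing throughout, and that C2 keeps its methylene link to the ring nitrogen. What kind of step is this, then? What happens here is an insertion of an alkene into a copper-hydrogen bond that leaves copper on the end carbon.

The drawing leaves some matters open. What about the alkene adding the other way round? The direction of addition was set by the drawing and not found by the calculation, and the direction with Cu4 on C2 is not told here. And the alkene on the imidazolone, or the pyridine ring? No other reactive group of the molecule was tried. Which spin state applies? The complex was taken as a singlet throughout.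

The neural network potential OrbMol v2 yielded both geometries and energies; the potential was trained to reproduce ωB97M-V/def2-TZVPD, and a small network, taught at that level on copper hydride insertions that leave copper on the inner carbon and on like steps at other metals, but on none that leave copper on the end carbon, corrected both geometries and energies.

Now follow the shape along the path, and watch H4 as it travels. Cu4-H4 passes from 1.58 Å in the starting form to 1.62 Å at the top of the barrier. C2-H4 measures 1.62 Å at the top of the barrier. Turn next to the carbons. In the starting form Cu4-C2 is 2.16 Å, at the top of the barrier 2.10 Å. C2-C1 moves from 1.36 Å in the starting form to 1.42 Å at the top of the barrier. And the final form? No bond lengths are given for the end, as too few were checked.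

What about the energies? Values are gas-phase electronic energy, measured from the first minimum. On the way from the start, the path crosses a saddle point 8.9 kcal/mol above the start. The barrier comes from a single initial conformer. Where does the path finish? The end lies 16.4 kcal/mol below the start. From there the final form faces 25.3 kcal/mol for the reverse step. The electronic energies include no zero-point energy, and a hydrogen moves in this step. Does this account reach the rest of the cycle? Just this one step of the cycle was calculated.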